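Groups first, straight off the drawing: the azimine `CC(=O)[N-:7]/[N+:1](C)=[N:3]/C` has an acetyl group on N7, a methyl group on N1 and a methyl group on N3, and the alkene `CC(=O)O[CH:2]=[CH2:8]` has an acetoxy group on C2 and two hydrogens on C8. The product side is `CC(=O)O[C@H:2]1[N:7](C(C)=O)[N:1](C)[N:3](C)[CH2:8]1`. The step drawn here, read from left to right, is a 1,3-dipolar cycloaddition of an azimine to an alkene. In the azimine, N7 and N3 are the two ends of the nitrogen chain and N1 is its middle atom; N7 carries the formal minus charge, N1 carries the formal plus charge, and N1 is double-bonded to N3. In the alkene, C2 holds one hydrogen and the oxygen of the acetoxy group. On the product side, N3-C8 forms at the methylene end of the alkene, and N7-C2 forms at the carbon with the acetoxy group. N3-N1 drops to a single bond, and C8-C2 drops to a single bond. C2, N7, N1, N3 and C8 now make a ring of five atoms, and the product has no formal charges. C2 is a stereocentre, drawn with one configuration, with its hydrogen, the acetoxy oxygen, N7 and C8 around it. N3 has three single bonds, to its methyl group, N1 and C8. All energies are electronic energies in the gas phase; each reaction energy is taken between the separate, relaxed molecules of the two sides; one set of geometries, optimised at B3LYP-D3(BJ)/def2-SVP, serves both levels. This step's reaction energy is -51.5 kcal/mol at B3LYP-D3(BJ)/def2-SVP and -42.1 kcal/mol at B3LYP-D3(BJ)/def2-TZVP: the reaction energy shifts by +9.4 kcal/mol. Over 232 counted steps of this class, the shift has a median of +10.0 kcal/mol, eight of ten from +8.5 kcal/mol to +11.5 kcal/mol; this step, one of those counted, lies inside that span. As to a further step of the class, its reaction energy at B3LYP-D3(BJ)/def2-SVP plus 10.0 kcal/mol stands for the one at B3LYP-D3(BJ)/def2-TZVP; the margin is 1.5 kcal/mol (how far the span above reaches from its median); the margin is on the shift between the two levels alone, not on how accurate either level is. On this step: -51.5 kcal/mol plus 10.0 kcal/mol gives -41.5 kcal/mol; at B3LYP-D3(BJ)/def2-TZVP the calculation gives -42.1 kcal/mol; 0.6 kcal/mol apart, inside the margin. On the same geometries the more reliable ωB97M-V/def2-TZVP gives this step a reaction energy of -54.3 kcal/mol.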